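`[CuH:4]<-1(<-[CH2:5]=[CH:1]1CN1C(CS/C1=N\c1c(C(OCC)=O)c2CCCCc2s1)=O)<-[C:2]1N(C=CN1c1c(cccc1C)C)c1c(cccc1C)C`

The organic partner is an alkene, C1-C5, held side-on on Cu4. C5 is its terminal carbon, and C1 carries a methylene group attached to the nitrogen of a ring holding sulfur and a carbonyl group. An exocyclic imine on that ring leads to a fused sulfur-containing ring system with an ethyl ester. Here is the whole step: `[CuH:4]<-1(<-[CH2:5]=[CH:1]1CN1C(CS/C1=N\c1c(C(OCC)=O)c2CCCCc2s1)=O)<-[C:2]1N(C=CN1c1c(cccc1C)C)c1c(cccc1C)C>>[Cu:4]([C@@H:1](CN1C(=O)CS/C1=N\c1sc2CCCCc2c1C(=O)OCC)[CH3:5])<-[C:2]1N(c2c(C)cccc2C)C=CN1c1c(cccc1C)C`

What happens here is an insertion of an alkene into a copper-hydrogen bond that leaves copper on the inner carbon. First, how to read the picture: arrows mark atoms through which ligands lend electrons to the metal, and arrows from neighbouring carbons stand together for one side-on hold. What sits on the metal? The ligands of Cu4 at the start include a dixylyl imidazolylidene carbene. C2 is the carbene carbon, set between the two ring nitrogens, and Cu4 also holds H4. Which atoms move? As drawn, C5-H4 forms, and Cu4-H4 and Cu4-C5 break. C5 finishes as a methyl group carrying H4.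

Before any numbers, a note on their origin. Energies and coordinates were taken from OrbMol v2 (a neural network potential); OrbMol v2 aims to copy ωB97M-V/def2-TZVPD, and a small network taught at that level on similar steps corrected both geometries and energies.

The drawing leaves some things open. Which way round does the alkene add? The drawing set the direction of addition, the calculation did not find it, and the direction with Cu4 on C5 is not told here. What about the other reactive groups on the molecule? No other reactive group of the molecule was examined. Which spin state applies? All three points were treated with paired spins, as a singlet. And the rest of the cycle? The other steps of the cycle were not calculated.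

Now for the shape, starting with the metal and its hydrogen. Cu4-H4 is 1.57 Å in the starting form and 1.62 Å at the top of the barrier, and in the starting form Cu4-C5 is 2.03 Å, at the top of the barrier 2.02 Å. On the alkene side, C1-C5 is 1.38 Å in the starting form and 1.45 Å at the top of the barrier, and C5-H4 stands at 1.58 Å at the top of the barrier. For the carbene, at the top of the barrier Cu4-C2 stands at 1.91 Å. Bond lengths at the end are left out, as too few were checked.

Then come the energies. Gas-phase electronic energy is meant, measured from the starting minimum. The insertion has to clear a barrier of 15.2 kcal/mol. The barrier is that of one initial conformer. The step ends 18.9 kcal/mol below its start. Last note for my own reading: zero-point energy is missing from the electronic energies, and a hydrogen moves in this step.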